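`CC[C:2](=[O:9])/[C:8](c1ccncc1)=[C:6](/C)[O:5][SiH3:3]`

O9-Si3 to make, O5-Si3 to break: you can read both off the labels in `CC[C:2](=[O:9])/[C:8](c1ccncc1)=[C:6](/C)[O:5][SiH3:3]>>CC/[C:2]([O:9][SiH3:3])=[C:8](\c1ccncc1)[C:6](C)=[O:5]`. The step drawn here, read from left to right, is a 1,5-shift of a silyl group between the two oxygens of a silyl enol ether of a 1,3-dicarbonyl compound.

What do you have on the left? Start at the silicon. Si3 carries three hydrogens, and its remaining bond goes to O5. O5 is bonded to C6, and C6 carries a methyl group and a double bond to C8. That end of the molecule is the silyl enol ether. What does C8 carry? Besides C6, it is bonded to C2 and to a pyridine ring, attached through the ring carbon opposite the ring nitrogen. That ring has six ring atoms, five carbons and one nitrogen. C2 is a ketone carbon, with a double bond to O9 and an ethyl group as its other partner.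

How many atoms lie between the two oxygens? Three carbons: C6, C8 and C2. What has to change along that chain when Si3 changes its oxygen partner? Four bonds among the heavy atoms. O9-C2 drops to a single bond, C2-C8 rises to a double bond, C8-C6 drops to a single bond, and C6-O5 rises to a double bond. The ethyl group, the methyl group and the pyridine ring keep their bonds as drawn.

What is new on the right? The silyl enol ether now lies on the ethyl side, with O9 bearing Si3 and C2 doubly bonded to C8, and the ketone lies on the methyl side, with C6 doubly bonded to O5.

Gas phase, electronic energies, barriers from the reactant at its lowest located minimum; the geometries come from B3LYP-D3(BJ)/def2-SVP. Between B3LYP-D3(BJ)/def2-SVP and B3LYP-D3(BJ)/def2-TZVP this step's barrier moves by -0.1 kcal/mol: from 4.9 kcal/mol to 4.8 kcal/mol. That move has a median of +0.7 kcal/mol in its class (96 steps computed alike) and runs from +0.2 kcal/mol to +1.4 kcal/mol in eight of ten: this step lies under the lower end of that span. The barrier at B3LYP-D3(BJ)/def2-SVP with the class's median added came within 0.7 kcal/mol of the barrier at B3LYP-D3(BJ)/def2-TZVP in eight of ten or more of these steps: allow for as much on a next step of the class. This step's own sum, 5.6 kcal/mol, misses its barrier at B3LYP-D3(BJ)/def2-TZVP by 0.8 kcal/mol: more than the allowance; without the median added the miss is 0.1 kcal/mol; this step is itself among the 96 steps counted.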